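`Fc1cccc([C@H:8]([O:4][CH:6]=[CH2:3])[CH:1]=[CH2:2])c1`

Let us start with the ring of atoms in which the bonds change: C8, O4, C6, C3, C2, C1 and back to C8. At the saddle point these reacting atoms form a ring of six, in a chair shape. We draw the reactant `Fc1cccc([C@H:8]([O:4][CH:6]=[CH2:3])[CH:1]=[CH2:2])c1` on the left and the product `Fc1cccc(/[CH:8]=[CH:1]/[CH2:2][CH2:3][CH:6]=[O:4])c1` on the right.

We read the changes off the drawings. C3-C2 forms, joining the two methylene ends. O4-C8 breaks, and the benzylic carbon parts from the oxygen. C6-O4 rises to a double bond and becomes the aldehyde. C8-C1 rises to a double bond next to the fluorophenyl ring. C3-C6 drops to a single bond. C1-C2 drops to a single bond. One bond forms and one breaks, all in the same step.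

The saddle point and the minima on both sides are optimised at B3LYP-D3(BJ)/def2-SVP; every other level we name is a single point on those structures. What is open? How high is the barrier at the geometry's own level, what does each of the other levels give for it, and how much energy does the step release?

One convention before any energy: unless something else is named, an energy here is an electronic energy at B3LYP-D3(BJ)/def2-SVP in the gas phase, and a barrier is counted from the reactant at its lowest located minimum.

For the climb to the chair saddle point, we take the levels in the order of their names: keeping the structures of the saddle point and of the minima on both sides as B3LYP-D3(BJ)/def2-SVP gave them, the barrier in electronic energy above the reactant at its lowest located minimum in the gas phase is 24.4 kcal/mol at B3LYP-D3(BJ)/def2-SVP, 22.9 kcal/mol at B3LYP-D3(BJ)/6-31G(d), 22.4 kcal/mol at B3LYP-D3(BJ)/def2-TZVP, 30.0 kcal/mol at ωB97X-D/6-311+G(d,p), 32.4 kcal/mol at ωB97X-D/def2-SVP and 30.4 kcal/mol at ωB97X-D/def2-TZVP.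

Now the energy of the whole step. At the geometry's own level the calculation finds a reaction energy in electronic energy between the separate, relaxed molecules of the two sides at B3LYP-D3(BJ)/def2-SVP in the gas phase that comes to -21.3 kcal/mol. With the next basis set we have a reaction energy in electronic energy between the separate, relaxed molecules of the two sides at B3LYP-D3(BJ)/6-31G(d)//B3LYP-D3(BJ)/def2-SVP in the gas phase that comes to -22.0 kcal/mol. Then comes a reaction energy in electronic energy between the separate, relaxed molecules of the two sides at B3LYP-D3(BJ)/def2-TZVP//B3LYP-D3(BJ)/def2-SVP in the gas phase that comes to -20.9 kcal/mol. On the other side of the board we write a reaction energy in electronic energy between the separate, relaxed molecules of the two sides at ωB97X-D/6-311+G(d,p)//B3LYP-D3(BJ)/def2-SVP in the gas phase that comes to -21.9 kcal/mol. Below it stands a reaction energy in electronic energy between the separate, relaxed molecules of the two sides at ωB97X-D/def2-SVP//B3LYP-D3(BJ)/def2-SVP in the gas phase that comes to -22.0 kcal/mol. The sixth entry is a reaction energy in electronic energy between the separate, relaxed molecules of the two sides at ωB97X-D/def2-TZVP//B3LYP-D3(BJ)/def2-SVP in the gas phase that comes to -21.7 kcal/mol.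

What remains are the shifts of the barrier against the geometry's own level, in the same order. In electronic energy in the gas phase, the change from B3LYP-D3(BJ)/def2-SVP to B3LYP-D3(BJ)/6-31G(d)//B3LYP-D3(BJ)/def2-SVP lowers the barrier, counted from the reactant at its lowest located minimum, by 1.5 kcal/mol. In electronic energy in the gas phase, the change from B3LYP-D3(BJ)/def2-SVP to B3LYP-D3(BJ)/def2-TZVP//B3LYP-D3(BJ)/def2-SVP lowers the barrier, counted from the reactant at its lowest located minimum, by 2.0 kcal/mol. In electronic energy in the gas phase, the change from B3LYP-D3(BJ)/def2-SVP to ωB97X-D/6-311+G(d,p)//B3LYP-D3(BJ)/def2-SVP raises the barrier, counted from the reactant at its lowest located minimum, by 5.6 kcal/mol. In electronic energy in the gas phase, the change from B3LYP-D3(BJ)/def2-SVP to ωB97X-D/def2-SVP//B3LYP-D3(BJ)/def2-SVP raises the barrier, counted from the reactant at its lowest located minimum, by 8.0 kcal/mol. In electronic energy in the gas phase, the change from B3LYP-D3(BJ)/def2-SVP to ωB97X-D/def2-TZVP//B3LYP-D3(BJ)/def2-SVP raises the barrier, counted from the reactant at its lowest located minimum, by 5.9 kcal/mol.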